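`CCO[C:5]1=[C:2](C)[N:8](c2ccccc2)[C:6](=[O:1])[C:9]1=[O:7]`

Two bonds have to break here, N8-C6 and C6-C9, and no bond forms between atoms that start apart. Both of them end at C6, so that one carbon gives up both of its ring neighbours and departs with O1 as carbon monoxide. The ring in each drawn reactant has five atoms. Going round it from the nitrogen: N8, C2, C5, C9, C6, and back to N8. Of the bonds that stay, N8-C2 rises to a double bond, C5-C2 drops to a single bond, C9-C5 rises to a double bond, and C6-O1 rises to a triple bond. What remains is an open chain: N8 keeps its phenyl ring and ends as an imine nitrogen, and C9 ends as the middle carbon of a ketene. To keep the labels at hand, the ethoxy case written out: `CCO[C:5]1=[C:2](C)[N:8](c2ccccc2)[C:6](=[O:1])[C:9]1=[O:7]>>CCO[C:5](/[C:2](C)=[N:8]/c1ccccc1)=[C:9]=[O:7].[C-:6]#[O+:1]`.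

Open questions for these notes. How high is the climb to lose carbon monoxide? What else moves from member to member along with that climb? How far have the two breaking bonds come at the transition state, and how evenly?

The five members differ only in the group on C5. C2 carries a methyl group and N8 a phenyl ring throughout. C5 is the ring carbon joined to C2 by the drawn double bond and to C9, the carbonyl carbon that loses C6. The varied group therefore sits one atom away from C9 and one atom away from C2, and it stands on neither of the two breaking bonds. The structures: ethoxy is `CCO[C:5]1=[C:2](C)[N:8](c2ccccc2)[C:6](=[O:1])[C:9]1=[O:7]`, methoxy is `CO[C:5]1=[C:2](C)[N:8](c2ccccc2)[C:6](=[O:1])[C:9]1=[O:7]`, methoxymethyl is `COC[C:5]1=[C:2](C)[N:8](c2ccccc2)[C:6](=[O:1])[C:9]1=[O:7]`, acetoxy is `CC(=O)O[C:5]1=[C:2](C)[N:8](c2ccccc2)[C:6](=[O:1])[C:9]1=[O:7]`, methyl is `C[C:5]1=[C:2](C)[N:8](c2ccccc2)[C:6](=[O:1])[C:9]1=O`. Sorted by the atom that sits directly on C5, ethoxy, methoxy and acetoxy have an oxygen there, and methoxymethyl and methyl have a carbon. Within the oxygen group, ethoxy and methoxy carry an alkyl carbon on that oxygen, and acetoxy carries a carbonyl carbon. Within the carbon group, methoxymethyl has a methylene on C5 with an oxygen attached to it.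

Now the climb itself. Barriers are counted from the minimum at the reactant end of the path; unless something else is named they are given in electronic energy, in the gas phase, at ωB97M-V/def2-TZVP//B3LYP-D3(BJ)/def2-SVP. For the two members with an alkyl group on the oxygen at C5, the barrier in electronic energy above the minimum at the reactant end of the path at ωB97M-V/def2-TZVP//B3LYP-D3(BJ)/def2-SVP in the gas phase for the ethoxy member, 45.0 kcal/mol, and that for the methoxy member, 44.6 kcal/mol, are about the same. Turning to the methylene on C5, the lowest barrier in electronic energy above the minimum at the reactant end of the path at ωB97M-V/def2-TZVP//B3LYP-D3(BJ)/def2-SVP in the gas phase in the series is 41.2 kcal/mol, for the methoxymethyl member. For the pair still open, the barrier in electronic energy above the minimum at the reactant end of the path at ωB97M-V/def2-TZVP//B3LYP-D3(BJ)/def2-SVP in the gas phase for the acetoxy member, 43.5 kcal/mol, and that for the methyl member, 43.8 kcal/mol, are about the same. Across the five there is a range of 3.8 kcal/mol between the lowest and the highest value of the barrier in electronic energy above the minimum at the reactant end of the path at ωB97M-V/def2-TZVP//B3LYP-D3(BJ)/def2-SVP in the gas phase in the series.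

One quantity at a time from here. Start with the product end of the path, the open chain plus carbon monoxide. The ethoxy case comes to a reaction energy for the ethoxy member of 32.4 kcal/mol in electronic energy between the minima at the two ends of the path at ωB97M-V/def2-TZVP//B3LYP-D3(BJ)/def2-SVP in the gas phase. Beside it stands a reaction energy for the methoxy member of 31.4 kcal/mol in electronic energy between the minima at the two ends of the path at ωB97M-V/def2-TZVP//B3LYP-D3(BJ)/def2-SVP in the gas phase. With the methylene on C5 the computed result is a reaction energy for the methoxymethyl member of 26.3 kcal/mol in electronic energy between the minima at the two ends of the path at ωB97M-V/def2-TZVP//B3LYP-D3(BJ)/def2-SVP in the gas phase. The acetoxy group on C5 gives a reaction energy for the acetoxy member of 30.7 kcal/mol in electronic energy between the minima at the two ends of the path at ωB97M-V/def2-TZVP//B3LYP-D3(BJ)/def2-SVP in the gas phase. Then there is a reaction energy for the methyl member of 27.9 kcal/mol in electronic energy between the minima at the two ends of the path at ωB97M-V/def2-TZVP//B3LYP-D3(BJ)/def2-SVP in the gas phase. Does the reaction energy go along with the barrier here? Among the five members, in every pair that differs in both, the lower barrier in electronic energy above the minimum at the reactant end of the path at ωB97M-V/def2-TZVP//B3LYP-D3(BJ)/def2-SVP in the gas phase goes with the lower reaction energy between the minima at the two ends of the path; in one further pair the barrier differs though the reaction energy does not.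

Next, the geometry at the saddle point. The distance to look at is the one between N8 and C6, the ring bond that ties the nitrogen to the departing carbon. The optimised structures have N8-C6 at 2.24 Å at the transition state of the ethoxy member, N8-C6 at 2.22 Å at the transition state of the methoxy member and N8-C6 at 2.16 Å at the transition state of the methoxymethyl member. The other two have N8-C6 at 2.26 Å at the transition state of the acetoxy member and N8-C6 at 2.16 Å at the transition state of the methyl member. Does the barrier go along with the N8-C6 distance at the transition state? Among the five members, in four of the five pairs that differ in both, the lower barrier in electronic energy above the minimum at the reactant end of the path at ωB97M-V/def2-TZVP//B3LYP-D3(BJ)/def2-SVP in the gas phase goes with the shorter N8-C6 distance at the transition state, in the other one with the longer; in two further pairs the barrier differs though that distance does not.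

Now the bond changes themselves. Here by bond order is meant the Wiberg bond order in the IAO basis, at B3LYP-D3(BJ)/def2-SVP. Taking one bond at a time in one member, N8-C6 has covered 77% of the way to its product bond order at the transition state of the methoxymethyl member, and C6-C9 has covered 75% of the way to its product bond order. Over the pair of bonds, the two breaking bonds have made 80% of their change in bond order on average at the transition state of the ethoxy member, and the two breaking bonds have made 79% of their change in bond order on average at the transition state of the methoxy member. With the methylene on C5 again, the two breaking bonds have made 76% of their change in bond order on average at the transition state of the methoxymethyl member. For the two still open, the two breaking bonds have made 81% of their change in bond order on average at the transition state of the acetoxy member, while the two breaking bonds have made 77% of their change in bond order on average at the transition state of the methyl member.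

How evenly do the two bonds change? The calculation reports a synchronicity of 0.98 at the transition state of the ethoxy member, a synchronicity of 0.98 at the transition state of the methoxy member and a synchronicity of 0.99 at the transition state of the methoxymethyl member. The other two stand at a synchronicity of 1.00 at the transition state of the acetoxy member and a synchronicity of 0.99 at the transition state of the methyl member. And where along the path does the saddle point lie? The transition state is late in all five members.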